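In `CC(=O)[N-:5]/[N+:2](C)=[N:1]/C.c1coc([C:6]#[CH:8])n1>>CC(=O)[N:5]1[N:2](C)[N:1](C)[C:6](c2ncco2)=[CH:8]1`, the groups at the reacting atoms can be read straight from the drawing. N5 carries an acetyl group and a formal negative charge. Its neighbour N2 carries a methyl group and a formal positive charge, and a double bond joins N2 to N1, which carries a methyl group of its own. The three nitrogen atoms therefore make an open chain, with N5 and N1 at its two ends and N2 in the middle. The alkyne has two unlike ends. C6 bears an oxazole ring, attached through the ring carbon that stands between the ring oxygen and the ring nitrogen, while C8 bears a hydrogen atom. The step drawn here, read from left to right, is a 1,3-dipolar cycloaddition of an azimine to an alkyne. The product as drawn contains a five-membered ring made of three nitrogen atoms and two carbon atoms. Two bonds form, N1-C6 and N5-C8, so each end of the nitrogen chain is tied to one end of the alkyne. The acetyl nitrogen ends up on the hydrogen-bearing carbon, and the methyl-bearing N1 on the carbon with the oxazole ring. N1-N2 drops to a single bond. C6-C8, a triple bond in the alkyne, is drawn as a double bond in the product. No bond is drawn as broken, no atom leaves, and the formal charges of the chain are gone from the drawing. The hydrogen atom stays on C8, and the methyl groups stay on N1 and N2.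

The drawing leaves open what the path looks like. Where on it does the transition state lie, how high is it, and which of the two new bonds stands further along there? Do N1-C6 and N5-C8 change together, or one after the other? Along the path, the atoms to watch are the two pairs that must join. Barriers are counted from the complex of the two partners; unless something else is named they are given in electronic energy, in the gas phase, at B3LYP-D3(BJ)/def2-SVP. By bond order is meant the Wiberg bond order in the IAO basis, by charge the IAO charge. The place to look on the path is the pair of new bonds: 26% into the stretch of the path in which the bonds change, the electronic energy at B3LYP-D3(BJ)/def2-SVP in the gas phase stands at 12.7 kcal/mol above the complex of the two partners; N1-C6 is 2.61 Å long (bond order 0.11), N5-C8 is 2.12 Å long (0.26). The next place to look is the top of the path. The transition state lies at 37% of the stretch of the path in which the bonds change. Judged by how far the bond changes have come, the transition state is early. The transition state has a barrier in electronic energy above the complex of the two partners at B3LYP-D3(BJ)/def2-SVP in the gas phase that comes to 14.2 kcal/mol. Beside that stands a barrier in electronic energy above the complex of the two partners at ωB97M-V/def2-TZVP//B3LYP-D3(BJ)/def2-SVP in the gas phase that comes to 19.4 kcal/mol. At this saddle point the two new bonds differ: at the transition state, N5-C8 is further along than N1-C6. The sequence along the whole path is the remaining question. Along the path N5-C8 changes before N1-C6. Each bond has its own midpoint on the path: N5-C8 reaches half of its change at 44% of the stretch of the path in which the bonds change, and N1-C6 reaches half of its change at 69% of that stretch. Along the path the bonds change in one stage. What remains to inspect is the same pair of bonds once more: 100% into the stretch of the path in which the bonds change, the electronic energy at B3LYP-D3(BJ)/def2-SVP in the gas phase stands at 30.6 kcal/mol below the complex of the two partners; N1-C6 is 1.55 Å long (bond order 0.97), N5-C8 is 1.42 Å long (1.07). The point at 100% of that stretch is not the path's end: its energy stands 27.0 kcal/mol above the minimum at the product end of the path. The step has a reaction energy in electronic energy between the minima at the two ends of the path at B3LYP-D3(BJ)/def2-SVP in the gas phase that comes to -57.6 kcal/mol.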